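Start with the drawing: `COC(=O)C[N+:6](=[CH2:9])[O-:2].CC/[CH:4]=[CH:3]/C>>CC[C@H:4]1[CH2:9][N:6](CC(=O)OC)[O:2][C@@H:3]1C`. C9 is a bare methylene end. N6 carries the positive charge and a methylene linked to the ester group, and O2 carries the negative charge. On the alkene, C4 bears an ethyl group and C3 a methyl group.

As drawn, from left to right, this step is a 1,3-dipolar cycloaddition of a nitrone to an alkene.

The bonds to make are C9-C4 and O2-C3, while C9-N6 and C4-C3 each drop to a single bond. The product holds a five-membered ring of C9, N6, O2, C3 and C4.

The forecaster reasoned that the ester group stands one carbon away from the dipole and does little electronically. It reasoned that the alkene carries no activating group. Alkyl groups on both alkene carbons should make the climb harder than at a terminal alkene. From the structures one would expect a barrier somewhat above that of a plain terminal alkene with a simple nitrone. The forecaster expected a clearly exothermic step, since two pi bonds are traded for two sigma bonds. It expected less energy released than with a plainer alkene.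

For the numbers from here on, unless something else is named, barriers are counted from the separated molecules and given in electronic energy, in the gas phase, at ωB97M-V/def2-TZVP//B3LYP-D3(BJ)/def2-SVP. The transition state computed for this step is the endo one; the exo one lies lower in energy. The calculation finds a 14.2 kcal/mol barrier above the separated molecules, in electronic energy at ωB97M-V/def2-TZVP//B3LYP-D3(BJ)/def2-SVP in the gas phase. The blind forecast of 19.0 kcal/mol for the barrier in electronic energy above the separated molecules at ωB97M-V/def2-TZVP//B3LYP-D3(BJ)/def2-SVP in the gas phase lies 4.8 kcal/mol over the calculated value.

One step on from that bare number stands a 15.9 kcal/mol barrier above the separated molecules, in electronic energy with zero-point energy at ωB97M-V/def2-TZVP//B3LYP-D3(BJ)/def2-SVP in the gas phase. Next in line is a 15.2 kcal/mol barrier above the separated molecules, in enthalpy at ωB97M-V/def2-TZVP//B3LYP-D3(BJ)/def2-SVP in the gas phase. Moving on to the free energy, the calculation has a 29.5 kcal/mol barrier above the separated molecules, in free energy (harmonic, 1 atm) at ωB97M-V/def2-TZVP//B3LYP-D3(BJ)/def2-SVP in the gas phase.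

Grimme's treatment of low modes gives each vibration an entropy between that of a harmonic oscillator and that of a free rotor, closer to the rotor the softer the vibration, and it leaves zero-point energy and enthalpy harmonic. Treated that way, the step has a 29.9 kcal/mol barrier above the separated molecules, in free energy (low modes after Grimme, 1 atm) at ωB97M-V/def2-TZVP//B3LYP-D3(BJ)/def2-SVP in the gas phase.

The standard state is the remaining choice, and for the harmonic treatment it gives a 27.6 kcal/mol barrier above the separated molecules, in free energy (harmonic, 1 M) at ωB97M-V/def2-TZVP//B3LYP-D3(BJ)/def2-SVP in the gas phase. With Grimme's treatment, the same choice gives a 28.0 kcal/mol barrier above the separated molecules, in free energy (low modes after Grimme, 1 M) at ωB97M-V/def2-TZVP//B3LYP-D3(BJ)/def2-SVP in the gas phase.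

Where does the step lead? The path closes with a reaction energy that comes to -29.9 kcal/mol between the minima at the two ends of the path, in electronic energy at ωB97M-V/def2-TZVP//B3LYP-D3(BJ)/def2-SVP in the gas phase. The step shows a reaction energy that comes to -24.4 kcal/mol between the minima at the two ends of the path, in electronic energy at B3LYP-D3(BJ)/def2-SVP in the gas phase. It also shows a reaction energy that comes to -38.9 kcal/mol between the separate, relaxed molecules of the two sides, in electronic energy at ωB97M-V/def2-TZVP//B3LYP-D3(BJ)/def2-SVP in the gas phase. The blind forecast of -30.0 kcal/mol for the reaction energy in electronic energy between the separate, relaxed molecules of the two sides at ωB97M-V/def2-TZVP//B3LYP-D3(BJ)/def2-SVP in the gas phase lies 8.9 kcal/mol over the calculated value.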